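In `CO[C:4]1=[N:3][C@@H:1]([Si](C)(C)C)[CH2:5]1>>CO[C:4](/[N:3]=[CH:1]\[Si](C)(C)C)=[CH2:5]` the bonds to watch are C5-C1, C5-C4, N3-C1 and C4-N3. C5-C1 breaks. C5-C4 rises to a double bond, N3-C1 rises to a double bond, and C4-N3 drops to a single bond. No atom leaves and no atom arrives: the same atoms stand on both sides of the arrow, and the open chain on the right runs C5, C4, N3, C1.

As drawn, from left to right, this step is a four-electron ring opening of a 1-azetine.

The drawn reactant is a four-membered ring with one double bond inside it. C1 bears the trimethylsilyl group and a hydrogen, C4 bears the methoxy group, and C5 is a methylene carbon. The bond that breaks joins the silyl-bearing carbon to the methylene carbon. On the right, C4 still holds the methoxy group and C1 still holds the trimethylsilyl group.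

How far has C5-C1 stretched at the top of the path? Have the other bonds moved along with it, or does one of them wait? What happens to the charge at the two ends of the breaking bond?

By bond order is meant the Wiberg bond order in the IAO basis, by charge the IAO charge, at B3LYP-D3(BJ)/def2-SVP.

The path opens with C5-C1 measuring 1.57 Å at the reactant end of the path and reaches C5-C1 measuring 2.19 Å at the transition state. The same structure carries a bond order of 0.55 for C5-C1, and C5-C1 stands at 47% of its change in bond order. The other three bonds show a bond order of 1.26 for C5-C4, a bond order of 1.34 for N3-C1 and a bond order of 1.48 for C4-N3.

Is there a pause on the way, a point where one bond has finished and another has yet to start? Along the path the bonds change in one stage.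

Where between reactant and product does the saddle point lie? This is a central transition state.

Now the two ends of the breaking bond. At one end the calculation has C5 with a charge of -0.29 e at the reactant end of the path, beside C5 with a charge of -0.39 e at the transition state. At the other end stands C1 with a charge of -0.26 e at the reactant end of the path, beside C1 with a charge of -0.20 e at the transition state.

How high is the climb, and where does the step end? The level is B3LYP-D3(BJ)/def2-TZVP//B3LYP-D3(BJ)/def2-SVP in the gas phase and the energies are given in electronic energy, unless something else is named; a barrier is counted from the reactant at its lowest located minimum. The calculation gives a 32.4 kcal/mol barrier in electronic energy above the reactant at its lowest located minimum at B3LYP-D3(BJ)/def2-TZVP//B3LYP-D3(BJ)/def2-SVP in the gas phase. The step closes with a 1.8 kcal/mol reaction energy in electronic energy between the separate, relaxed molecules of the two sides at B3LYP-D3(BJ)/def2-TZVP//B3LYP-D3(BJ)/def2-SVP in the gas phase.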